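Read the groups off the drawing: in `CCOC(=O)[C:7]#[N+:5][O-:2].CC[C:6]#[C:1]C>>CCOC(=O)[c:7]1[n:5][o:2][c:6](CC)[c:1]1C`, C7 carries an ethyl ester group, C1 carries a methyl group and C6 carries an ethyl group. The step drawn here, read from left to right, is a 1,3-dipolar cycloaddition of a nitrile oxide to an alkyne. On the left stand two separate molecules. `CCOC(=O)[C:7]#[N+:5][O-:2]` is the nitrile oxide: its ester carbonyl carbon is bonded to C7, C7 is triple-bonded to N5, and N5, with a formal positive charge, is singly bonded to O2, with a formal negative charge. `C[C:1]#[C:6]CC` is the alkyne, an open chain of five carbons with its triple bond between C1 and C6. On the right stands one molecule, `CCOC(=O)[c:7]1[n:5][o:2][c:6](CC)[c:1]1C`, an isoxazole, whose five-membered ring runs through C7, N5, O2, C6 and C1 in that order. It carries no formal charges. Two new bonds appear: C7-C1 forms, joining the ester-bearing carbon to the methyl-bearing alkyne carbon, and O2-C6 forms, joining the oxygen to the ethyl-bearing alkyne carbon. Neither of the two triple bonds drawn on the left remains on the right. No atom leaves either molecule.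

Each reaction energy is taken between the separate, relaxed molecules of the two sides; one set of geometries, optimised at B3LYP-D3(BJ)/def2-SVP, serves both levels; the comparison is of electronic energies in the gas phase. From B3LYP-D3(BJ)/def2-SVP to ωB97M-V/def2-TZVP this step's reaction energy goes from -83.2 kcal/mol to -87.6 kcal/mol: the reaction energy shifts by -4.4 kcal/mol. In this class, with 231 steps counted, the median shift is -3.5 kcal/mol and eight of ten fall between -4.5 kcal/mol and -2.6 kcal/mol; this step, one of those counted, lies inside that span. Given a further step of the class, take 3.5 kcal/mol off its reaction energy at B3LYP-D3(BJ)/def2-SVP to estimate the one at ωB97M-V/def2-TZVP; the margin is 1.0 kcal/mol, that span's farthest reach from its median; the margin tells how well the one level can stand in for the other in this class, not how accurate either is. On this step: -83.2 kcal/mol less 3.5 kcal/mol gives -86.7 kcal/mol, against -87.6 kcal/mol at ωB97M-V/def2-TZVP; 0.9 kcal/mol apart, inside the margin.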